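`[CH2:3]([c:11]1ccccc1)[c:12]1[c:2](-[c:10]2[cH:4]c(C)cc(Br)[c:8]2[OH:7])[nH:1]c2c1cc(cc2)/C(=N/[H])N`

Start with what sits around the C10-C2 bond: on one side a phenol ring, with a bromine beside its hydroxy group, and on the other an indole, with a benzyl group on C12 and a hydrogen on N1. That bond is the moving part, and the phenol ring turns about it. The indole also carries an amidine group on its benzene ring and the phenol ring carries a methyl group, and both sit far from the bond in the drawing.

`[CH2:3]([c:11]1ccccc1)[c:12]1[c:2](-[c:10]2[cH:4]c(C)cc(Br)[c:8]2[OH:7])[nH:1]c2c1cc(cc2)/C(=N/[H])N`

No bond forms or breaks: this is a turn about the bond that joins two aromatic rings, through the flat form. Of the four atoms beside the axis, C8 bears a hydroxy group, C4 bears a hydrogen, C12 bears a methylene carbon and N1 bears a hydrogen. In the flat form C8 lines up with N1, and C4 with C12. Both geometries and energies stem from OrbMol v2, a neural network potential.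

The forecaster, with only the drawing and the motion in hand, took this passage as the kinder of the flat arrangements. The hydroxyl hydrogen was pictured turned towards the neighbouring bromine, leaving O7 free to accept a hydrogen bond from H1, a contact the forecaster thought would tighten as the rings came into line. Conjugation between the electron-rich indole and the phenol ring seemed to pull the same way. Against that stood the push of H4 into the methylene C3 and its hydrogen H3, judged the main cost, though the wide outer angles of the smaller indole ring seemed to ease it and C3 could splay outward. The forecaster therefore pictured a twisted minimum, less twisted than a crowded biaryl, held in by the hydrogen bond. Crossing the plane looked cheap, as conjugation and the hydrogen bond were thought to repay most of the strain.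

Here is what came back. Energies are gas-phase electronic energy, measured from the first minimum, if nothing else is said. The calculation finds a barrier of 2.3 kcal/mol in electronic energy. One initial conformer stands behind the barrier. Beside it stands a free energy barrier of 3.5 kcal/mol at 298 K (Grimme's treatment of low modes). The guess for the barrier in electronic energy, 2.5 kcal/mol, turned out 0.2 kcal/mol too high. At the saddle point the angle between the two ring planes comes to 3°; it is about 35° in the form it leaves and about 40° in the form it reaches. For the twist at the start the guess stood at 40°, about 5° too wide. The torsion C8-C10-C2-C12 measures -176° at the saddle point. On the edge where C8 faces N1, the closest contact at the transition state is O7···H1 at 1.92 Å. Where C4 passes C12, the nearest approach is H4···H3 at 2.02 Å. The group joined through C12-C3 turns as well. At the transition state the torsion C2-C12-C3-C11 comes to 68°. The potential was built to copy ωB97M-V/def2-TZVPD. The end lies at 0.6 kcal/mol in electronic energy against the start, which counts as level. In free energy at 298 K the end lies at 0.8 kcal/mol against the start. The passage with C8 facing C12 was not computed.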